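In `CC(=O)[c:2]1nc[cH:8][n:5][n:3]1.CCOC(=O)C[C:9]#[CH:4]>>CCOC(=O)C[c:9]1[cH:8]cn[c:2](C(C)=O)[cH:4]1.[N:5]#[N:3]`, as drawn, the acetyl group sits on C2 of the six-membered ring, while C8 bears a hydrogen. N3 is bonded to C2 and N5 to C8, and N3 and N5 are bonded to each other. On the alkyne, C4 bears a hydrogen and C9 carries a methylene group attached to the ethyl ester. Partner A is `CC(=O)[c:2]1nc[cH:8][n:5][n:3]1`, which bears C2, N3, N5 and C8, and partner B is `[CH:4]#[C:9]CC(=O)OCC`, which bears C4 and C9. As drawn, from left to right, this step is a Diels-Alder reaction of a triazine or pyridazine with an alkyne in which dinitrogen leaves in the same kinetic step. From the saddle point the path followed at this level leads down to the aromatic ring and dinitrogen and passes the bicyclic adduct's geometry without stopping at a minimum.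

Two bonds must form, C2-C4 and C8-C9, and two must break, C2-N3 and N5-C8, so that N3 and N5 leave as dinitrogen. Several questions stay open from the drawing alone. Does C2, the ring carbon with the acetyl group, differ from C8 in how its new bond has developed at the transition state? Do the two ring bonds lengthen to the same degree? Which partner gives electrons, and what does it cost to bend each partner into shape?

The geometry comes first. The ring of partner A starts out with a C2-N3 distance of 1.33 Å at the reactant end of the path and an N5-C8 distance of 1.33 Å. The optimised structure has C2-C4 at 2.07 Å and C8-C9 at 2.29 Å and C2-N3 at 1.39 Å and N5-C8 at 1.37 Å at the transition state. Bond orders give a second measure of progress. The charges are IAO charges and the bond orders are of Wiberg's kind, in the IAO basis, at B3LYP-D3(BJ)/def2-SVP. For the new bonds, C2-C4 has made 28% of its change in bond order at the transition state, and C8-C9 has made 21% of its change in bond order. In the ring, C2-N3 has made 17% of its change in bond order, and N5-C8 has made 14% of its change in bond order. Over the whole set, the four forming and breaking bonds have made 20% of their change in bond order on average, and this is an early transition state. How do these changes line up along the path? In the calculation, along the path C2-N3 lags behind C8-C9, and along the path C2-C4 changes before N5-C8. The path runs in two stages through a single transition state, with no minimum between them.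

Which partner gives electrons? The frontier orbitals offer one measure: the gap from the HOMO of partner B to the LUMO of partner A at B3LYP-D3(BJ)/def2-SVP, 4.6 eV, is smaller than the gap from the HOMO of partner A to the LUMO of partner B at B3LYP-D3(BJ)/def2-SVP, 6.7 eV. The charges offer another, read atom by atom. C8 of partner A has -0.02 e on C8 at the reactant end of the path, then -0.08 e on C8 at the transition state. C9 of partner B has -0.05 e on C9 at the reactant end of the path, then 0.00 e on C9 at the transition state.

The cost of bending needs an energy scale. The setting, unless another is named: free energy (low modes after Grimme, 1 M), ωB97M-V/def2-TZVP//B3LYP-D3(BJ)/def2-SVP, the gas phase, with a barrier measured from the separated molecules. For the two partners, the electronic distortion energy of partner A at B3LYP-D3(BJ)/def2-SVP in the gas phase, 27.2 kcal/mol, is larger than that of partner B, 11.6 kcal/mol. In the full balance, the 27.2 kcal/mol of electronic energy to distort partner A, the 11.6 kcal/mol of electronic energy to distort partner B and the electronic interaction energy of -24.1 kcal/mol between them add up to the barrier of 14.7 kcal/mol in electronic energy above the separated molecules at B3LYP-D3(BJ)/def2-SVP in the gas phase. How high is the step in free energy? The calculation gives a barrier of 33.4 kcal/mol at ωB97M-V/def2-TZVP//B3LYP-D3(BJ)/def2-SVP in the gas phase, in free energy (low modes after Grimme, 1 M), above the separated molecules. The step ends with a reaction energy of -103.1 kcal/mol at ωB97M-V/def2-TZVP//B3LYP-D3(BJ)/def2-SVP in the gas phase, in free energy (low modes after Grimme, 1 M), between the separate, relaxed molecules of the two sides.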